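`[CH:7]#[N+:5][O-:2].C[C:9](C)=[CH2:4]`

Five atoms make up the ring in which the bonds change at the saddle point: O2, N5 and C7 from one partner, C9 and C4 from the other. The three-atom partner is `[CH:7]#[N+:5][O-:2]`, a linear chain with a formal negative charge on O2 and a formal positive charge on N5. The alkene is `C[C:9](C)=[CH2:4]`, where C9 carries both methyl groups and C4 is the plain methylene end. The product is `C[C:9]1(C)[CH:7]=[N:5][O:2][CH2:4]1`.

Reading the drawings against each other gives the bookkeeping. C7-C9 forms and O2-C4 forms, so the carbon end of the chain goes to the carbon with the two methyl groups and the oxygen end goes to the methylene. C7-N5 drops to a double bond. C9-C4 drops to a single bond. Both formal charges are gone in the product, and the product ring as drawn holds five members.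

The saddle point and the minima on both sides of it were optimised at B3LYP-D3(BJ)/def2-SVP. Every other level named below is a single energy evaluation on those same structures. For someone who wants to quote a barrier for this cycloaddition, the open questions are practical ones. How high is the climb from the two free molecules? How much does the number depend on the level at which it is evaluated? Which way does each change of level push it?

A convention is needed before any energy appears: energies are given in electronic energy at B3LYP-D3(BJ)/def2-SVP in the gas phase, unless something else is named, and a barrier is counted from the separated molecules.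

The shifts come before the barriers themselves, starting with the levels nearest in name to that of the geometry. With the same basis set, going from B3LYP-D3(BJ)/def2-SVP to B3LYP/def2-SVP//B3LYP-D3(BJ)/def2-SVP, in electronic energy in the gas phase, raises the barrier, counted from the separated molecules, by 5.6 kcal/mol. Next, going from B3LYP-D3(BJ)/def2-SVP to B3LYP-D3(BJ)/def2-TZVP//B3LYP-D3(BJ)/def2-SVP, in electronic energy in the gas phase, raises the barrier, counted from the separated molecules, by 2.0 kcal/mol.

Then come the two levels of another family. For this saddle point, going from B3LYP-D3(BJ)/def2-SVP to M06-2X/6-31G(d)//B3LYP-D3(BJ)/def2-SVP, in electronic energy in the gas phase, raises the barrier, counted from the separated molecules, by 3.1 kcal/mol. With the other basis set of that pair, going from B3LYP-D3(BJ)/def2-SVP to M06-2X/6-311+G(d,p)//B3LYP-D3(BJ)/def2-SVP, in electronic energy in the gas phase, raises the barrier, counted from the separated molecules, by 4.5 kcal/mol. For the remaining level, going from B3LYP-D3(BJ)/def2-SVP to ωB97M-V/def2-TZVP//B3LYP-D3(BJ)/def2-SVP, in electronic energy in the gas phase, raises the barrier, counted from the separated molecules, by 4.5 kcal/mol.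

Now the heights themselves for the approach of C7 to C9 and of O2 to C4: on the geometries optimised at B3LYP-D3(BJ)/def2-SVP, the saddle point's and those of the minima on both sides, the barrier in electronic energy above the separated molecules in the gas phase comes to 14.1 kcal/mol at B3LYP-D3(BJ)/def2-SVP, 19.7 kcal/mol at B3LYP/def2-SVP, 16.1 kcal/mol at B3LYP-D3(BJ)/def2-TZVP, 18.6 kcal/mol at M06-2X/6-311+G(d,p), 17.2 kcal/mol at M06-2X/6-31G(d) and 18.6 kcal/mol at ωB97M-V/def2-TZVP.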